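Two structures and one arrow: `COC(=O)[C:4](C)=[N+:1]=[N-:8].C[C:2]#[C:7]c1ccccn1>>COC(=O)[C@@:4]1(C)[N:1]=[N:8][C:2](C)=[C:7]1c1ccccn1`. The step drawn here, read from left to right, is a 1,3-dipolar cycloaddition of a diazo compound to an alkyne. Partner A is `COC(=O)[C:4](C)=[N+:1]=[N-:8]`, which bears N1, C4 and N8, and partner B is `C[C:2]#[C:7]c1ccccn1`, which bears C2 and C7.

The forecaster thought that both new bonds would close in a single transition state. I read the drawing next. C4 carries a methyl group and the ester group. C7 carries the pyridyl ring, and C2 carries a methyl group. Two bonds must form, C4-C7 and N8-C2, and a five-membered ring closes. C4-N1 drops to a single bond, and C7-C2 drops to a double bond.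

Now I go through the forecast one item at a time. The forecaster reasoned that the ester group on C4 would make partner A a weaker donor. It reasoned that this should raise the barrier. It judged that a doubly substituted alkyne should add to the barrier as well. The forecaster expected the carbon end of the dipole to be the better nucleophile. It reasoned that the carbon bearing the pyridyl ring should be the better acceptor, which is probably a mistake, since that ring tends to make the far carbon, C2, the more electrophilic one. It concluded that C4-C7 should be more advanced than N8-C2. The forecaster expected both distances to stay well beyond their product values. It pictured the alkyne as substantially bent. It concluded that the transition state should be central.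

I go to the calculation now, and I take geometry up front. The optimised structure has C4-C7 measuring 2.30 Å at the transition state. The forecast of 2.30 Å for C4-C7 proved exactly right, which counts as a hit. I turn to the other forming bond. In the same structure I read N8-C2 measuring 2.14 Å. The forecast of 2.50 Å for N8-C2 proved 0.36 Å too long. I want the far end of the path as a yardstick. There I find C4-C7 measuring 1.50 Å at the product end of the path and N8-C2 measuring 1.43 Å.

Next I want the bonding. The bond orders are of Wiberg's kind, in the IAO basis and the charges are IAO charges, at B3LYP-D3(BJ)/def2-SVP. I read C4-C7 with a bond order of 0.26 at the transition state and N8-C2 with a bond order of 0.33. Among the bonds already drawn I note C4-N1 with a bond order of 1.25, C7-C2 with a bond order of 2.40 and N1-N8 with a bond order of 2.26. How far has each forming bond come? C4-C7 has made 27% of its change in bond order. N8-C2 has made 30% of its change in bond order. The guess that C4-C7 would be more advanced does not hold: N8-C2 is slightly ahead. On average the two forming bonds stand at 28% of their change in bond order. I also record a synchronicity of 0.95 at the transition state. The blind forecast that the transition state would be central does not hold: this is an early transition state.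

Now the flow of charge. Partner A has given up 0.06 e of charge at the transition state, and partner B has taken up 0.06 e of charge at the transition state. The frontier orbitals come next. The gap from the HOMO of partner A to the LUMO of partner B at B3LYP-D3(BJ)/def2-SVP, 5.2 eV, is larger than the gap from the HOMO of partner B to the LUMO of partner A at B3LYP-D3(BJ)/def2-SVP, 4.7 eV.

Then I move to energies. Here the level is ωB97M-V/def2-TZVP//B3LYP-D3(BJ)/def2-SVP in the gas phase, energies are told in electronic energy and a barrier is measured from the complex of the two partners, save where something else is named. I take the cost of distorting the partners. The electronic distortion energy of partner B at B3LYP-D3(BJ)/def2-SVP in the gas phase, 12.7 kcal/mol, is smaller than that of partner A, 20.8 kcal/mol. Against that cost I set an electronic interaction energy of -21.3 kcal/mol between the two distorted partners at the transition state at B3LYP-D3(BJ)/def2-SVP in the gas phase. Across the whole step I find a -45.2 kcal/mol reaction energy in electronic energy between the minima at the two ends of the path at ωB97M-V/def2-TZVP//B3LYP-D3(BJ)/def2-SVP in the gas phase. One question remains, the climb itself. The calculation gives a barrier that comes to 24.7 kcal/mol in electronic energy above the complex of the two partners at ωB97M-V/def2-TZVP//B3LYP-D3(BJ)/def2-SVP in the gas phase. The blind forecast of 24.0 kcal/mol for the barrier in electronic energy above the complex of the two partners at ωB97M-V/def2-TZVP//B3LYP-D3(BJ)/def2-SVP in the gas phase proved 0.7 kcal/mol too low, which counts as a hit.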